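`C=C/[CH:4]=[N+:7](/C)[O-:8].CO[C:9](C)=[CH2:5]>>C=C[C@@H:4]1[N:7](C)[O:8][C@@:9](C)(OC)[CH2:5]1`

`C=C/[CH:4]=[N+:7](/C)[O-:8].C[C:9](CO)=[CH2:5]>>C=C[C@@H:4]1[N:7](C)[O:8][C@@:9](C)(CO)[CH2:5]1`

The two reactions shown share their class: either one, taken from left to right as drawn, is a 1,3-dipolar cycloaddition of a nitrone to an alkene.

Same in both: the left-hand side holds the one nitrone, with C4 double-bonded to N7, O8 on N7, the positive charge on N7 and the negative charge on O8, a methyl group on N7 and a vinyl group on C4. The second molecule on that side is an alkene with a methylene end, C5, double-bonded to C9, and C9 carries a methyl group. The right-hand side of each reaction is one molecule with a five-membered ring running C4, N7, O8, C9, C5 and back to C4, and both formal charges are gone. Two bonds are new there, in both members: C4-C5 forms and O8-C9 forms. C4-N7 drops to a single bond, and so does C5-C9. The one group that changes sits on C9, an atom whose bonds change, on both sides. In the methoxy member C9 bears a methoxy group, its oxygen bonded straight to C9; on the right-hand side C9 then holds that oxygen and O8. In the hydroxymethyl member C9 bears a hydroxymethyl group: a carbon on C9, and the hydroxyl oxygen one bond beyond that carbon.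

Gas phase and electronic energy are common to the four reaction energies; a difference of 1.0 kcal/mol or less is too close to call; above that, the lower reaction energy is the more negative or less positive one; a reaction energy is, for both members, the difference between the separate, relaxed molecules of the two sides, left-hand side subtracted from right-hand side; the same structures, those optimised at B3LYP-D3(BJ)/def2-SVP, are used at both levels.

At B3LYP-D3(BJ)/def2-SVP the reaction energy of the methoxy member is -26.3 kcal/mol and that of the hydroxymethyl member -28.3 kcal/mol: a difference of 2.0 kcal/mol, and the hydroxymethyl member lies lower.

The methoxy member has a reaction energy of -32.4 kcal/mol at ωB97M-V/def2-TZVP, the hydroxymethyl member one of -34.9 kcal/mol; the difference comes to 2.5 kcal/mol, and the lower value belongs to the hydroxymethyl member.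

Subtracting the methoxy member's reaction energy from the hydroxymethyl member's gives the energy of a formal exchange: the hydroxymethyl member's reaction forwards, the methoxy member's backwards.

From B3LYP-D3(BJ)/def2-SVP to ωB97M-V/def2-TZVP, -6.1 kcal/mol is the shift of the methoxy member's reaction energy and -6.6 kcal/mol that of the hydroxymethyl member's; the difference reads -2.0 kcal/mol at B3LYP-D3(BJ)/def2-SVP and -2.5 kcal/mol at ωB97M-V/def2-TZVP and so changes by 0.5 kcal/mol.

The count for this class covers 534 pairs built from 643 reactions: the median shift of a reaction energy is 3.7 kcal/mol in size, the median change of a difference 0.8 kcal/mol; eight in ten differences change by 1.6 kcal/mol or less; a lower member is named at B3LYP-D3(BJ)/def2-SVP in 385 pairs; at ωB97M-V/def2-TZVP that member stays lower in 341, gives way in 1, and the call is too close in 43; this pair is one of the pairs counted for the class.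

For one more pair from the class, the difference at B3LYP-D3(BJ)/def2-SVP is kept as the estimate at ωB97M-V/def2-TZVP, with 1.6 kcal/mol either way covering eight cases out of ten; of the 385 ranked pairs the ranking survives in 341; for a single reaction energy the median shift is 3.7 kcal/mol: at least twice a difference's 0.8 kcal/mol; agreement between the two settings is counted; the accuracy of either level is a separate matter.

In this pair the difference changes by 0.5 kcal/mol, within the rule's 1.6 kcal/mol; and the hydroxymethyl member keeps the lower reaction energy from B3LYP-D3(BJ)/def2-SVP to ωB97M-V/def2-TZVP.

How often such an estimate holds was counted on some computed cases of the class; for further cases it may hold less often.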